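In `C=C(F)/[CH:6]=[CH:7]\[CH:9]=[CH:1]/[CH2:4]C(C)(C)C>>C=C(F)[CH2:6]/[CH:7]=[CH:9]\[CH:1]=[CH:4]\C(C)(C)C`, H4-C6 forms. In the same step, H4-C4 breaks. C4 carries the tert-butyl group along with H4, and C6 stands next to the fluorine-bearing carbon of the vinyl end. The carbon chain joining these two atoms runs through C1, C9 and C7. Along this chain C4-C1 rises to a double bond, C9-C7 rises to a double bond, C1-C9 drops to a single bond and C7-C6 drops to a single bond. The step drawn here, read from left to right, is a [1,5]-sigmatropic hydrogen shift.

One saddle point connects these two structures. How high does it stand above the reactant? What number does it carry in each kind of energy, at each level of theory and in each medium? A convention comes with any such number. Barriers are counted from the reactant at its lowest located minimum; unless something else is named they are given in electronic energy, in the gas phase, at ωB97M-V/def2-TZVP//B3LYP-D3(BJ)/def2-SVP. For this saddle point the calculation gives a 39.2 kcal/mol barrier in electronic energy above the reactant at its lowest located minimum at ωB97M-V/def2-TZVP//B3LYP-D3(BJ)/def2-SVP in the gas phase.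

Zero-point energy enters next, with a 35.3 kcal/mol barrier in electronic energy with zero-point energy above the reactant at its lowest located minimum at ωB97M-V/def2-TZVP//B3LYP-D3(BJ)/def2-SVP in the gas phase. Going from electronic energy to electronic energy with zero-point energy at B3LYP-D3(BJ)/def2-SVP in the gas phase lowers the barrier, counted from the reactant at its lowest located minimum, by 3.9 kcal/mol. Enthalpy is the next kind, with a 34.9 kcal/mol barrier in enthalpy above the reactant at its lowest located minimum at ωB97M-V/def2-TZVP//B3LYP-D3(BJ)/def2-SVP in the gas phase. Going from electronic energy to enthalpy at B3LYP-D3(BJ)/def2-SVP in the gas phase lowers the barrier, counted from the reactant at its lowest located minimum, by 4.3 kcal/mol. Free energy with harmonic modes brings a 36.1 kcal/mol barrier in free energy (harmonic, 1 atm) above the reactant at its lowest located minimum at ωB97M-V/def2-TZVP//B3LYP-D3(BJ)/def2-SVP in the gas phase. Going from electronic energy to free energy (harmonic, 1 atm) at B3LYP-D3(BJ)/def2-SVP in the gas phase lowers the barrier, counted from the reactant at its lowest located minimum, by 3.1 kcal/mol. Treating the low modes after Grimme brings a 35.8 kcal/mol barrier in free energy (low modes after Grimme, 1 atm) above the reactant at its lowest located minimum at ωB97M-V/def2-TZVP//B3LYP-D3(BJ)/def2-SVP in the gas phase. The standard state of a free energy names the reference concentration of a dissolved species, the amount per unit volume to which its value is referred. Changing to that reference leaves a 36.1 kcal/mol barrier in free energy (harmonic, 1 M) above the reactant at its lowest located minimum at ωB97M-V/def2-TZVP//B3LYP-D3(BJ)/def2-SVP in the gas phase and a 35.8 kcal/mol barrier in free energy (low modes after Grimme, 1 M) above the reactant at its lowest located minimum at ωB97M-V/def2-TZVP//B3LYP-D3(BJ)/def2-SVP in the gas phase.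

The kind of energy is one choice, and the level of theory is another. What does the same set of geometries give at other levels? With the saddle point and the minima on both sides kept as optimised at B3LYP-D3(BJ)/def2-SVP, the barrier in electronic energy above the reactant at its lowest located minimum in the gas phase comes to 38.2 kcal/mol at B3LYP-D3(BJ)/def2-SVP, 39.5 kcal/mol at B3LYP-D3(BJ)/6-31G(d), 36.3 kcal/mol at PBE0-D3(BJ)/def2-TZVP, 38.3 kcal/mol at ωB97X-D/def2-SVP and 39.2 kcal/mol at ωB97M-V/def2-TZVP. Three shifts relate these figures to the level of the geometry. First, set against B3LYP-D3(BJ)/def2-SVP, B3LYP-D3(BJ)/6-31G(d)//B3LYP-D3(BJ)/def2-SVP raises the barrier, counted from the reactant at its lowest located minimum, by 1.3 kcal/mol, both in electronic energy in the gas phase. Second, set against B3LYP-D3(BJ)/def2-SVP, PBE0-D3(BJ)/def2-TZVP//B3LYP-D3(BJ)/def2-SVP lowers the barrier, counted from the reactant at its lowest located minimum, by 1.9 kcal/mol, both in electronic energy in the gas phase. Third, set against B3LYP-D3(BJ)/def2-SVP, ωB97X-D/def2-SVP//B3LYP-D3(BJ)/def2-SVP moves the barrier, counted from the reactant at its lowest located minimum, by 0.1 kcal/mol, which counts as about the same, both in electronic energy in the gas phase.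

The last question on the barrier is the medium: what does a continuum around the saddle point change? Going from the gas phase to a conductor-like polarizable continuum model of acetonitrile at B3LYP-D3(BJ)/def2-SVP, in electronic energy, moves the barrier, counted from the reactant at its lowest located minimum, by 0.3 kcal/mol, which counts as about the same, and going from the gas phase to the SMD (solvation model based on density) continuum model of acetonitrile at B3LYP-D3(BJ)/def2-SVP, in electronic energy, moves the barrier, counted from the reactant at its lowest located minimum, by 0.3 kcal/mol, which counts as about the same. Going from the gas phase to a conductor-like polarizable continuum model of toluene at B3LYP-D3(BJ)/def2-SVP, in electronic energy, moves the barrier, counted from the reactant at its lowest located minimum, by 0.2 kcal/mol, which counts as about the same, and going from the gas phase to the SMD (solvation model based on density) continuum model of toluene at B3LYP-D3(BJ)/def2-SVP, in electronic energy, moves the barrier, counted from the reactant at its lowest located minimum, by 0.1 kcal/mol, which counts as about the same.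

Where does the step lead? The step has a reaction energy of -0.6 kcal/mol in electronic energy between the minima at the two ends of the path at B3LYP-D3(BJ)/def2-SVP in the gas phase. The path shows a reaction energy of -2.3 kcal/mol in electronic energy between the minima at the two ends of the path at ωB97M-V/def2-TZVP//B3LYP-D3(BJ)/def2-SVP in the gas phase.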